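`O=C(C(F)(F)F)[C@@H:7]1[CH:5]=[CH:9][CH2:8][O:2][S@:3]1=O>>O=C(C(F)(F)F)/[CH:7]=[CH:5]/[CH:9]=[CH2:8].O=[S:3]=[O:2]`

`CC(=O)c1ccc([C@H:7]2[CH:5]=[CH:9][CH2:8][O:2][S@@:3]2=O)cc1>>CC(=O)c1ccc(/[CH:7]=[CH:5]/[CH:9]=[CH2:8])cc1.O=[S:3]=[O:2]`

Each of the two reactions drawn here, read from left to right, is a retro-hetero-Diels-Alder loss of sulfur dioxide from a sultine to a diene.

The single change between the two structures is the group on C7: the trifluoroacetyl member has a trifluoroacetyl group there, and the 4-acetylphenyl member has a 4-acetylphenyl group. The ring that carries this group is the same in both. It has six atoms, which read S3, O2, C8, C9, C5, C7 and back to S3. S3 carries one further oxygen through a double bond, C8 is a methylene, and C5 and C9 share the carbon-carbon double bond of the ring.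

In the trifluoroacetyl member, a ketone carbonyl carbon is bonded directly to C7, and that carbonyl carbon also carries the trifluoromethyl group. In the 4-acetylphenyl member, a benzene ring is bonded directly to C7, with an acetyl group para to C7 on that benzene ring. In both members the changed group stands on a reacting atom, C7.

For both members, C7-S3 breaks and C8-O2 breaks. C5-C9 drops to a single bond, while C7-C5, C9-C8 and O2-S3 each rise to a double bond. Each reaction gives two products. One is sulfur dioxide, made up of S3, O2 and the other oxygen on S3. The other is an open-chain diene running C7, C5, C9, C8, with the methylene end at C8 and the changed group at C7.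

Two barriers that lie 1.0 kcal/mol or less apart count as too close to call; both kinds of energy rest on the geometries computed at B3LYP-D3(BJ)/def2-SVP, and the harmonic frequencies are computed there too; the zero of both barriers is the reactant at its lowest located minimum; all barriers here come from one level, B3LYP-D3(BJ)/def2-SVP, in the gas phase; for the free energies every molecule counts as an ideal gas at 1 atm and 298.15 K.

In electronic energy one finds a barrier of 14.1 kcal/mol for the trifluoroacetyl member and of 17.3 kcal/mol for the 4-acetylphenyl member; between the two lies a gap of 3.2 kcal/mol, the trifluoroacetyl member being the lower.

In free energy the barrier is 12.7 kcal/mol for the trifluoroacetyl member and 15.3 kcal/mol for the 4-acetylphenyl member: the two lie 2.6 kcal/mol apart, and the trifluoroacetyl member has the lower barrier.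

The barriers move by -1.4 kcal/mol for the trifluoroacetyl member and by -2.0 kcal/mol for the 4-acetylphenyl member between electronic energy and free energy; the gap between the two, counted as the 4-acetylphenyl member's barrier less the trifluoroacetyl member's, changes from +3.2 kcal/mol to +2.6 kcal/mol, by 0.6 kcal/mol.

Across 240 counted pairs of 221 reactions in this class, the same change of the kind of energy moves a barrier by 2.0 kcal/mol in the median and a pair's gap by 0.3 kcal/mol, sizes without sign; eight of ten gaps move by 0.6 kcal/mol or less; the order that is called in electronic energy, in 117 pairs, stands in free energy in 109, is turned round in none and is too close to call in 8; the count takes in this pair too.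

Where a further pair of the class comes in, the estimate of the gap in free energy is the gap in electronic energy, to within 0.6 kcal/mol in eight cases of ten; the barriers themselves move at least twice as far: 2.0 kcal/mol in the median against 0.3 kcal/mol; the 0.6 kcal/mol comes from the spread of the gaps' moves and says nothing of the error of the harmonic treatment.

Here the gap moves by 0.6 kcal/mol, which is within the allowance of 0.6 kcal/mol; and the order stands: the lower barrier is the trifluoroacetyl member's in electronic energy and in free energy.

How often such an estimate holds was counted on some computed cases of the class; for further cases it may hold less often.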